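What sits on the reacting atoms, before any energy is asked for? The reaction as drawn is `COC(=O)[CH:4]=[N+:6]=[N-:5].COC[C:1]#[C:8]C>>COC[C:1]1=[C:8](C)[C@@H:4](C(=O)OC)[N:6]=[N:5]1`. C4 carries one hydrogen and the ester group and is bonded to N6, the central nitrogen, and N5 is the terminal nitrogen. On the alkyne, C8 bears a methyl group and C1 bears a methoxymethyl group, so neither alkyne carbon is free of a substituent.

As drawn, from left to right, this step is a 1,3-dipolar cycloaddition of a diazo compound to an alkyne.

The new bonds are C4-C8 and N5-C1. The product is a ring of five atoms with one double bond between C1 and C8 and another between N5 and N6.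

How hard should this be, judged from the drawing alone? The forecaster reasoned that substituents on both alkyne carbons would impede the approach of the two molecules. It reasoned that the alkyne had no strong acceptor to activate it. How much energy should come out? The forecaster reasoned that two new sigma bonds would outweigh the alkyne pi bond and the stabilisation of the dipole given up. It judged that the new ring and the lost conjugation of the ester would temper that gain only slightly.

What has to be fixed before any height can be quoted? The saddle point in question is the one with the ester carbonyl s-trans to the C4-N6 double bond, and a convention is needed for its energy. Unless the sentence names something else, read every energy as electronic energy at ωB97M-V/def2-TZVP on geometries from B3LYP-D3(BJ)/def2-SVP in the gas phase and every barrier as measured from the separated molecules.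

For this saddle point the calculation arrives at a barrier that comes to 19.6 kcal/mol in electronic energy above the separated molecules at ωB97M-V/def2-TZVP//B3LYP-D3(BJ)/def2-SVP in the gas phase. As to the height of the climb, the blind forecast of 22.0 kcal/mol for the barrier in electronic energy above the separated molecules at ωB97M-V/def2-TZVP//B3LYP-D3(BJ)/def2-SVP in the gas phase turned out 2.4 kcal/mol too high.

How much of that figure belongs to the method? Keeping the structures of the saddle point and of the minima on both sides as B3LYP-D3(BJ)/def2-SVP gave them, the barrier in electronic energy above the separated molecules in the gas phase is 15.3 kcal/mol at B3LYP-D3(BJ)/def2-SVP, 18.4 kcal/mol at B3LYP-D3(BJ)/def2-TZVP, 19.5 kcal/mol at M06-2X/6-311+G(d,p), 20.2 kcal/mol at ωB97X-D/6-311+G(d,p) and 19.6 kcal/mol at ωB97M-V/def2-TZVP.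

Each of these can be set against the level that supplied the geometries. To begin with, going from B3LYP-D3(BJ)/def2-SVP to B3LYP-D3(BJ)/def2-TZVP//B3LYP-D3(BJ)/def2-SVP, in electronic energy in the gas phase, raises the barrier, counted from the separated molecules, by 3.1 kcal/mol. Next, going from B3LYP-D3(BJ)/def2-SVP to M06-2X/6-311+G(d,p)//B3LYP-D3(BJ)/def2-SVP, in electronic energy in the gas phase, raises the barrier, counted from the separated molecules, by 4.2 kcal/mol. Finally, going from B3LYP-D3(BJ)/def2-SVP to ωB97X-D/6-311+G(d,p)//B3LYP-D3(BJ)/def2-SVP, in electronic energy in the gas phase, raises the barrier, counted from the separated molecules, by 4.9 kcal/mol.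

Where does the step lead once the saddle point is passed? The geometry level reports a reaction energy that comes to -36.6 kcal/mol in electronic energy between the minima at the two ends of the path at B3LYP-D3(BJ)/def2-SVP in the gas phase. The path ends with a reaction energy that comes to -41.5 kcal/mol in electronic energy between the minima at the two ends of the path at ωB97M-V/def2-TZVP//B3LYP-D3(BJ)/def2-SVP in the gas phase. The separated molecules give a reaction energy that comes to -49.2 kcal/mol in electronic energy between the separate, relaxed molecules of the two sides at ωB97M-V/def2-TZVP//B3LYP-D3(BJ)/def2-SVP in the gas phase. The blind forecast of -42.0 kcal/mol for the reaction energy in electronic energy between the separate, relaxed molecules of the two sides at ωB97M-V/def2-TZVP//B3LYP-D3(BJ)/def2-SVP in the gas phase turned out 7.2 kcal/mol too high.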